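The forecaster thought of a Diels-Alder reaction run in reverse the moment it saw the structures. You should look at what it had in front of it: `CNC(=O)[C@@H]1C[C@H:3]2[CH:8]=[N:9][C@:4]1(C)[N:6]=[N:5]2>>CNC(=O)[C@@H]1C[CH:3]=[CH:8][N:9]=[C:4]1C.[N:5]#[N:6]`. Let us read that drawing slowly, as you would at the board. In the reactant, `CNC(=O)[C@@H]1C[C@H:3]2[CH:8]=[N:9][C@:4]1(C)[N:6]=[N:5]2`, the bridgehead carbons C3 and C4 are joined by three bridges of two atoms each. One bridge is the azo unit N5 and N6. One is the imine unit C8 and N9. The third is saturated, a methylene group and a carbon bearing the methylamide group. C4 also carries a methyl group. What has to happen? Two bonds break, C4-N6 and N5-C3, and the azo unit leaves as `N#N`. C3-C8 rises to a double bond, C4-N9 rises to a double bond, and C8-N9 drops to a single bond. That leaves the six-membered ring of `CNC(=O)[C@@H]1CC=CN=C1C`.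

What should such a step look like at its top? The forecaster reasoned that the strong triple bond of dinitrogen and the new conjugated system would drive the fragmentation. It expected a strongly exothermic step. It concluded that the transition state should come early.

And how high should the barrier be? The forecaster argued that two carbon-nitrogen bonds would have to lengthen in concert, and that this would cost energy. It expected the emerging conjugation to bring that cost down. It weighed the two effects and guessed a figure for the barrier.

Would the two bonds stretch equally? The forecaster judged that they would differ. It reasoned that the developing double bond between C4 and N9 would be well stabilised. It expected the methyl group and the extra substitution at C4 to favour partial breaking there, so C4-N6 should be the longer bond. The forecaster thought that N5-C3, at the simpler bridgehead, would stretch somewhat less. It guessed a length for each.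

Now open the calculation. What do the two breaking bonds look like in the reactant? The calculation finds C4-N6 measuring 1.51 Å at the reactant end of the path and N5-C3 measuring 1.50 Å. Now go to the top of the path. The optimised structure there has C4-N6 measuring 1.84 Å at the transition state, and the forecast of 2.15 Å for C4-N6 was 0.31 Å too long. At the other bridgehead, the same structure has N5-C3 measuring 1.83 Å, and the forecast of 2.05 Å for N5-C3 was 0.22 Å too long. Set the two side by side, and C4-N6 at the transition state, 1.84 Å, and N5-C3, 1.83 Å, are about the same.

Lengths are one measure, and you can also count electrons shared between atoms. By bond order is meant the Wiberg bond order in the IAO basis, by charge the IAO charge, at B3LYP-D3(BJ)/def2-SVP. What do the breaking bonds retain at the top? The structure holds a bond order of 0.55 for C4-N6 at the transition state and a bond order of 0.57 for N5-C3. Around N9 you find a bond order of 1.26 for C4-N9 and a bond order of 1.58 for C8-N9. The remaining pair of bonds carries a bond order of 1.24 for C3-C8 and a bond order of 2.32 for N6-N5.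

How far along are the two breaking bonds? C4-N6 stands at 41% of its change in bond order, and N5-C3 stands at 39% of its change in bond order. C4-N6 and N5-C3 are about equally far along at the transition state. Follow them along the path, and along the path C4-N6 and N5-C3 change together. The path has a single stage. The two breaking bonds have made 40% of their change in bond order on average at the transition state. The blind forecast that the transition state would be early holds: the saddle point is early.

That brings you to the energies. The level is ωB97M-V/def2-TZVP//B3LYP-D3(BJ)/def2-SVP in the gas phase and the energies are given in electronic energy, unless something else is named; a barrier is counted from the minimum at the reactant end of the path. Across the whole path the calculation gives a reaction energy of -35.6 kcal/mol in electronic energy between the minima at the two ends of the path at ωB97M-V/def2-TZVP//B3LYP-D3(BJ)/def2-SVP in the gas phase. And how high is the climb? The computed path has a barrier in electronic energy above the minimum at the reactant end of the path at ωB97M-V/def2-TZVP//B3LYP-D3(BJ)/def2-SVP in the gas phase that comes to 12.0 kcal/mol. The blind forecast of 28.0 kcal/mol for the barrier in electronic energy above the minimum at the reactant end of the path at ωB97M-V/def2-TZVP//B3LYP-D3(BJ)/def2-SVP in the gas phase was 16.0 kcal/mol too high.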